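In `FC(F)(F)O[C:8]([S:3][CH2:2][CH:7]=[CH2:6])=[CH2:9]` the carbon C8 carries three things: the sulfur S3, a trifluoromethoxy group through its oxygen, and a double bond to the methylene end C9. On the other side of S3 sits an allyl group, C2 to C7 to C6, which ends in a second methylene.

Which bonds must change to reach `FC(F)(F)O[C:8](=[S:3])[CH2:9][CH2:6][CH:7]=[CH2:2]`? C9-C6 forms and S3-C2 breaks. C8-S3 rises to a double bond, as does C2-C7, while C9-C8 drops to a single bond and C7-C6 does likewise. The reacting atoms form a ring of six at the transition state, and its shape here is a boat.

How high would the climb be, judged from the structures alone? The forecaster reasoned that the oxygen lone pair feeds into the double bond at C9 and should help the new bond to C6. It thought that the long, weak bond from sulfur to C2 should be easy to cleave. Against this, the forecaster expected eclipsing and a flagpole contact in the boat to add to the cost.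

What of the reaction energy? The forecaster argued that a weak carbon-sulfur pi bond is bought with a carbon-carbon pi bond, so the release of energy should stay limited. It thought that lone-pair donation from the oxygen would steady the thiocarbonyl group somewhat.

A convention comes before any value: energies are given in electronic energy at ωB97M-V/def2-TZVP//B3LYP-D3(BJ)/def2-SVP in the gas phase, unless something else is named, and a barrier is counted from the reactant at its lowest located minimum. For the saddle point the calculation finds a barrier in electronic energy above the reactant at its lowest located minimum at ωB97M-V/def2-TZVP//B3LYP-D3(BJ)/def2-SVP in the gas phase that comes to 28.8 kcal/mol. The blind forecast of 32.0 kcal/mol for the barrier in electronic energy above the reactant at its lowest located minimum at ωB97M-V/def2-TZVP//B3LYP-D3(BJ)/def2-SVP in the gas phase was 3.2 kcal/mol too high. Across the whole step it gives a reaction energy in electronic energy between the separate, relaxed molecules of the two sides at ωB97M-V/def2-TZVP//B3LYP-D3(BJ)/def2-SVP in the gas phase that comes to -9.9 kcal/mol. On this second quantity, the blind forecast of -9.0 kcal/mol for the reaction energy in electronic energy between the separate, relaxed molecules of the two sides at ωB97M-V/def2-TZVP//B3LYP-D3(BJ)/def2-SVP in the gas phase was 0.9 kcal/mol too high, which counts as a hit.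

What does the same saddle point cost in other kinds of energy? With the vibrations counted at their lowest level, the result is a barrier in electronic energy with zero-point energy above the reactant at its lowest located minimum at ωB97M-V/def2-TZVP//B3LYP-D3(BJ)/def2-SVP in the gas phase that comes to 28.3 kcal/mol. Next comes a barrier in enthalpy above the reactant at its lowest located minimum at ωB97M-V/def2-TZVP//B3LYP-D3(BJ)/def2-SVP in the gas phase that comes to 27.8 kcal/mol. The harmonic treatment yields a barrier in free energy (harmonic, 1 atm) above the reactant at its lowest located minimum at ωB97M-V/def2-TZVP//B3LYP-D3(BJ)/def2-SVP in the gas phase that comes to 29.1 kcal/mol. Treating the low modes differently leads to a barrier in free energy (low modes after Grimme, 1 atm) above the reactant at its lowest located minimum at ωB97M-V/def2-TZVP//B3LYP-D3(BJ)/def2-SVP in the gas phase that comes to 28.9 kcal/mol.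

The standard state of a free energy for dissolved species is a fixed concentration of one mole per litre in place of a fixed gas pressure. Under that convention the step has a barrier in free energy (harmonic, 1 M) above the reactant at its lowest located minimum at ωB97M-V/def2-TZVP//B3LYP-D3(BJ)/def2-SVP in the gas phase that comes to 29.1 kcal/mol.

What do other levels make of the same geometries? Side by side, the barrier in electronic energy above the reactant at its lowest located minimum in the gas phase, always with the saddle point and the minima on both sides as optimised at B3LYP-D3(BJ)/def2-SVP, comes to 21.7 kcal/mol at B3LYP-D3(BJ)/def2-SVP, 22.5 kcal/mol at B3LYP/6-31G(d), 28.2 kcal/mol at ωB97X-D/def2-SVP and 28.8 kcal/mol at ωB97M-V/def2-TZVP. For the first alternative, set against B3LYP-D3(BJ)/def2-SVP, B3LYP/6-31G(d)//B3LYP-D3(BJ)/def2-SVP moves the barrier, counted from the reactant at its lowest located minimum, by 0.8 kcal/mol, which counts as about the same, both in electronic energy in the gas phase. For the range-separated functional in the small basis, set against B3LYP-D3(BJ)/def2-SVP, ωB97X-D/def2-SVP//B3LYP-D3(BJ)/def2-SVP raises the barrier, counted from the reactant at its lowest located minimum, by 6.5 kcal/mol, both in electronic energy in the gas phase.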